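Groups at the reacting atoms first, read off the drawing: `[CH:1]#[N+:8][CH2-:2].FC(F)(F)OC[C:5]#[CH:6]>>FC(F)(F)OC[C:5]1=[CH:6][CH2:2][N:8]=[CH:1]1`. The step drawn here, read from left to right, is a 1,3-dipolar cycloaddition of a nitrile ylide to an alkyne. The nitrile ylide is the small partner, a chain of three heavy atoms: C1, N8 and C2. C1 carries one hydrogen and is triple-bonded to N8, which bears the formal plus charge. C2 is a methylene end with the formal minus charge, and N8 is its one heavy-atom neighbour. The alkyne is terminal: C6 carries one hydrogen, and C5 carries a methylene that holds the trifluoromethoxy group through its oxygen. That chain is the one substituent beyond hydrogen on the four carbons that react. Two bonds form: C1-C5 joins the ylide's nitrile carbon to the inner alkyne carbon, and C2-C6 joins the methylene end to the terminal alkyne carbon. C5-C6, a triple bond in the alkyne, is a double bond in the product. The new ring has five members. Between C1 and N8 the product has a double bond, and neither N8 nor C2 bears a formal charge there. The zero of every barrier is the separated molecules; every structure stays as optimised in the gas phase; a solvent model changes the energy alone; one level serves throughout, B3LYP-D3(BJ)/def2-SVP, and the energies are electronic. For this step a barrier of 2.9 kcal/mol in the gas phase stands beside one of 4.8 kcal/mol in a conductor-like polarizable continuum model of acetonitrile; the shift with the change of medium is +1.9 kcal/mol. Across the 305 steps counted in this class, the same change of medium shifts the barrier by +1.8 kcal/mol in the median, and by +1.1 kcal/mol to +2.6 kcal/mol in eight of ten; this step, itself counted, lies within that span. Turning to a further step of this class, to get the barrier in the conductor-like model of acetonitrile, add 1.8 kcal/mol to the one in the gas phase, the margin being 0.8 kcal/mol, the farthest that the span runs from its median; the margin speaks of the shift alone and leaves open whether the continuum model is right. Worked through for this step, 2.9 kcal/mol plus 1.8 kcal/mol equals 4.7 kcal/mol; the calculation in the conductor-like model of acetonitrile gives 4.8 kcal/mol, and that leaves 0.1 kcal/mol, inside the margin; the barrier in the gas phase, left as it is, lies 1.9 kcal/mol from the value computed in the conductor-like model of acetonitrile.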